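`O=[C:4]1[CH:7]=[C:3](C(F)(F)F)[C@@H:2]1c1cccnc1`

The bond C4-C2 breaks, C4-C7 rises to a double bond, C3-C2 rises to a double bond, and C7-C3 drops to a single bond, all in the same step; no bond forms between atoms that were unconnected. The whole change is written `O=[C:4]1[CH:7]=[C:3](C(F)(F)F)[C@@H:2]1c1cccnc1>>O=[C:4]=[CH:7]/[C:3](C(F)(F)F)=[CH:2]/c1cccnc1`.

The reactant, `O=[C:4]1[CH:7]=[C:3](C(F)(F)F)[C@@H:2]1c1cccnc1`, is a ketone built on a four-membered carbocycle with one ring double bond. Going round the ring, the carbonyl carbon C4 is bonded to C7, C7 to C3 and C3 to C2, and C2 is bonded back to C4. C7 carries one hydrogen and is the alkene carbon next to the carbonyl group. C3, the other alkene carbon, carries the trifluoromethyl group and no hydrogen. C2 is the saturated ring carbon: it carries one hydrogen and a pyridyl group, and it is the stereocentre of the molecule. The pyridyl group is attached through a ring carbon that is separated from the ring nitrogen by one further ring carbon.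

The product, `O=[C:4]=[CH:7]/[C:3](=[CH:2]/c1cccnc1)C(F)(F)F`, is an open chain with a ketene at one end. That ketene consists of the oxygen, C4 and C7, with C7 still carrying its hydrogen. The trifluoromethyl group stays on C3. The pyridyl group and the hydrogen stay on C2, which is now an alkene carbon and no longer a stereocentre. As drawn, the pyridyl group stands on the same side of the alkene between C3 and C2 as the trifluoromethyl group, opposite C7.

This reaction's class has a card, which rests on 45 reactions of our own computing; each is, as drawn, an electrocyclic ring opening of a cyclobutenone to a vinylketene, and has a path that joins its two ends; all of them are computed here along the path that forms the new stereogenic double bond in the (Z) form, start from a cyclobutenone with a group at position 4, and have an aryl or hetaryl group as their varied group. At ωB97M-V/def2-TZVP//B3LYP-D3(BJ)/def2-SVP in the gas phase, all energies are electronic; a barrier counts from the minimum at the reactant end of the path. The card's median barrier is 26.0 kcal/mol, and eight of ten of its barriers lie between 21.7 kcal/mol and 32.7 kcal/mol. As an estimate for a member left out, the median of the others has a mean absolute error of 3.2 kcal/mol; for 42% of the members it lies within two kcal/mol. For this reaction the estimate, the median of the other members, is 26.0 kcal/mol. Its calculated barrier is 24.6 kcal/mol. Among the card's barriers this one lies inside the span that holds eight of ten. At 1.4 kcal/mol too high, the estimate's miss is smaller than the card's mean error of 3.2 kcal/mol. At the saddle point, for C4-C2 the card's middle eight tenths run from 2.09 Å to 2.17 Å, the card's estimate is 2.13 Å, the calculated length 2.09 Å. As judged by how far its bonds have changed, the saddle point is central.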